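`CCC[C:1]1=[C:9](OC)[CH2:6][C:5](=O)[O:3][CH2:2]1>>CCC[C:1]([C:9](OC)=[CH2:6])=[CH2:2].O=[C:5]=[O:3]`

`CO[C:9]1=[C:1](c2ccncc2)[CH2:2][O:3][C:5](=O)[CH2:6]1>>CO[C:9]([C:1](c1ccncc1)=[CH2:2])=[CH2:6].O=[C:5]=[O:3]`

The two reactions drawn here belong to one class: read from left to right, each is a retro-hetero-Diels-Alder loss of carbon dioxide from a 3,6-dihydro-2-pyranone to a diene.

The single change between the two structures stands on C1: the propyl member carries an unbranched chain of three carbons there, and the 4-pyridyl member carries a pyridine ring, attached through the ring carbon opposite its nitrogen. Everything else in the two reactants is identical. Each reactant is a cyclic ester with a six-membered ring running C1, C9, C6, C5, O3, C2 and back to C1. C1 and C9 share the ring's carbon-carbon double bond, and C9 also bears a methoxy group. C6 and C2 are methylene carbons: C6 links C9 to the carbonyl carbon C5, and C2 links C1 to the ring oxygen O3. C5 carries the carbonyl oxygen as well as O3.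

In both reactions two bonds break, C6-C5 and C2-O3, and the ring opens into two molecules. No bond forms between atoms that were separate in the reactant. In the same step C6-C9 rises to a double bond, C1-C2 rises to a double bond, and C9-C1 drops to a single bond, while O3-C5 rises to a double bond. The carbon bearing the changed group, C1, keeps its three neighbours and is bonded to C2, an atom that loses a bond. The products are carbon dioxide, made up of C5, O3 and the carbonyl oxygen, and an open-chain diene with methylene ends at C6 and C2, the methoxy group on C9, and the propyl or 4-pyridyl group on C1.

A barrier means, for both members, the height above the reactant at its lowest located minimum; each structure is the one optimised at B3LYP-D3(BJ)/def2-SVP, whatever the level of its energy; every barrier below is an electronic energy in the gas phase; no lower barrier is named where the two lie within 1.0 kcal/mol.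

At M06-2X/def2-TZVP one finds a barrier of 35.7 kcal/mol for the propyl member and of 37.4 kcal/mol for the 4-pyridyl member, a gap of 1.7 kcal/mol with the propyl member as the lower.

The propyl member comes to a barrier of 33.6 kcal/mol at ωB97M-V/def2-TZVP, the 4-pyridyl member to one of 35.0 kcal/mol: the two lie 1.4 kcal/mol apart, and the propyl member has the lower barrier.

The propyl member's barrier moves by -2.1 kcal/mol from M06-2X/def2-TZVP to ωB97M-V/def2-TZVP, the 4-pyridyl member's by -2.4 kcal/mol; the 4-pyridyl member's barrier less the propyl member's makes a gap of +1.7 kcal/mol before the change and of +1.4 kcal/mol after, a move of 0.3 kcal/mol.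

Taking the counted pairs of the class together, 387 pairs of 306 reactions, by size, the median move is 1.5 kcal/mol for a barrier and 0.2 kcal/mol for a gap, and eight gaps of ten move by 0.4 kcal/mol or less; of the 255 pairs whose gap is called at M06-2X/def2-TZVP, the order is kept at ωB97M-V/def2-TZVP by 243, turned round by none and too close to call for 12; the count holds this pair too.

Where a further pair of the class comes in, what the gap is at M06-2X/def2-TZVP serves as the estimate at ωB97M-V/def2-TZVP, and 0.4 kcal/mol is what eight of ten keep within; a barrier by itself moves by 1.5 kcal/mol in the median, at least twice as far as a gap (0.2 kcal/mol); the 0.4 kcal/mol comes from the spread of the gaps' moves and holds nothing of the error of either level.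

This pair's gap moves by 0.3 kcal/mol, within the 0.4 kcal/mol that eight of ten keep; the order of the two holds, with the propyl member the lower at M06-2X/def2-TZVP as at ωB97M-V/def2-TZVP.

How often such an estimate holds was counted on some computed cases of the class; for further cases it may hold less often.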